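Start with what you can read off the drawing: `COC(=O)C[N+:7](=[CH2:4])[O-:9].Fc1cccc([C:6]#[CH:2])c1>>COC(=O)C[N:7]1[CH2:4][CH:2]=[C:6](c2cccc(F)c2)[O:9]1`. Which groups sit on the reacting atoms? Take the molecule with the charges. C4 is a bare methylene end, double-bonded to the positive N7. N7 also carries the negative O9 and a methylene group that leads to the methyl ester. Now the alkyne: C2 is its terminal carbon and bears a hydrogen, while C6 bears the meta-fluorophenyl ring. What must change? Two bonds form, C4-C2 and O9-C6, and the ring that closes holds five atoms: N7, C4, C2, C6 and O9. C4-N7 drops to a single bond. The step drawn here, read from left to right, is a 1,3-dipolar cycloaddition of a nitrone to an alkyne.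

What would you forecast from the structures alone? The forecaster reasoned that the alkyne would have to bend out of linearity and the nitrone would have to lose its conjugation. It expected those two costs to set the barrier. The forecaster argued that two pi bonds would give way to two sigma bonds. It expected the new ring double bond to recover some stability through conjugation with the aryl ring. The forecaster reasoned that turning a triple bond into a ring double bond should make the step clearly downhill.

So how high is the barrier? Here the level is ωB97M-V/def2-TZVP//B3LYP-D3(BJ)/def2-SVP in the gas phase, energies are told in electronic energy and a barrier is measured from the separated molecules, save where something else is named. The calculation arrives at a barrier that comes to 9.2 kcal/mol above the separated molecules, in electronic energy at ωB97M-V/def2-TZVP//B3LYP-D3(BJ)/def2-SVP in the gas phase. The blind forecast of 18.0 kcal/mol for the barrier in electronic energy above the separated molecules at ωB97M-V/def2-TZVP//B3LYP-D3(BJ)/def2-SVP in the gas phase lies 8.8 kcal/mol over the calculated value.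

That is the bare electronic energy. What comes next? Zero-point energy is the energy of vibration that every molecule keeps even at absolute zero. With that term in place you have a barrier that comes to 10.4 kcal/mol above the separated molecules, in electronic energy with zero-point energy at ωB97M-V/def2-TZVP//B3LYP-D3(BJ)/def2-SVP in the gas phase. Next in line stands a barrier that comes to 9.9 kcal/mol above the separated molecules, in enthalpy at ωB97M-V/def2-TZVP//B3LYP-D3(BJ)/def2-SVP in the gas phase. Free energy opens with a barrier that comes to 23.6 kcal/mol above the separated molecules, in free energy (harmonic, 1 atm) at ωB97M-V/def2-TZVP//B3LYP-D3(BJ)/def2-SVP in the gas phase. Treat the low modes after Grimme and you read a barrier that comes to 24.6 kcal/mol above the separated molecules, in free energy (low modes after Grimme, 1 atm) at ωB97M-V/def2-TZVP//B3LYP-D3(BJ)/def2-SVP in the gas phase. Now change the standard state. The harmonic treatment then gives a barrier that comes to 21.7 kcal/mol above the separated molecules, in free energy (harmonic, 1 M) at ωB97M-V/def2-TZVP//B3LYP-D3(BJ)/def2-SVP in the gas phase. The low modes after Grimme then give a barrier that comes to 22.7 kcal/mol above the separated molecules, in free energy (low modes after Grimme, 1 M) at ωB97M-V/def2-TZVP//B3LYP-D3(BJ)/def2-SVP in the gas phase.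

From where do you count? Everything so far starts at the separated molecules. The two partners can also sit in a complex, and from that minimum the calculation has a barrier that comes to 15.4 kcal/mol above the complex of the two partners, in electronic energy at ωB97M-V/def2-TZVP//B3LYP-D3(BJ)/def2-SVP in the gas phase. The same zero, with the low modes after Grimme, yields a barrier that comes to 16.9 kcal/mol above the complex of the two partners, in free energy (low modes after Grimme, 1 M) at ωB97M-V/def2-TZVP//B3LYP-D3(BJ)/def2-SVP in the gas phase. How far apart do the two zeros lie? Counted from the complex of the two partners the barrier in electronic energy at B3LYP-D3(BJ)/def2-SVP in the gas phase is 9.6 kcal/mol higher than counted from the separated molecules. Keep basis-set superposition in mind: with a double-zeta basis, partners that sit close use each other's basis functions, so the complex and the saddle point both come out a few kcal/mol too low relative to the separated molecules.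

Where does the step lead? The path ends at a -49.9 kcal/mol reaction energy between the minima at the two ends of the path, in electronic energy at ωB97M-V/def2-TZVP//B3LYP-D3(BJ)/def2-SVP in the gas phase. You can set beside it a -46.8 kcal/mol reaction energy between the minima at the two ends of the path, in electronic energy at B3LYP-D3(BJ)/def2-SVP in the gas phase. The calculation closes on a -56.1 kcal/mol reaction energy between the separate, relaxed molecules of the two sides, in electronic energy at ωB97M-V/def2-TZVP//B3LYP-D3(BJ)/def2-SVP in the gas phase. The blind forecast of -36.0 kcal/mol for the reaction energy in electronic energy between the separate, relaxed molecules of the two sides at ωB97M-V/def2-TZVP//B3LYP-D3(BJ)/def2-SVP in the gas phase lies 20.1 kcal/mol over the calculated value.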